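What has to be known before any energy enters? Begin with what stands where in `FC(F)(F)c1cccc([C:7](=[O:1])[N-:4][N+:5]#[C:8]c2ccccc2)c1>>FC(F)(F)c1cccc(-[c:7]2[o:1][c:8](-c3ccccc3)[n:5][n:4]2)c1`. On the left, C7 carries O1 as a carbonyl group, and it is also bonded to N4 and to an aryl ring bearing a trifluoromethyl group. N4 has a formal negative charge. N5, its neighbour, has a formal positive charge and a triple bond to C8. C8 carries an unsubstituted phenyl ring. Along the chain, the path from O1 to C8 runs through C7, N4 and N5. On the right, O1 is bonded to C8, and C7, O1, C8, N5 and N4 make up a five-membered ring. C8-O1 is the new bond, and it closes that ring.

As drawn, from left to right, this step is a ring closure of an N-acyl nitrile imine to a 1,3,4-oxadiazole.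

The saddle point and the minima on both sides were optimised at B3LYP-D3(BJ)/def2-SVP, and each other level here is a single point on those structures. A sceptic has to ask three things. How high is the barrier to forming C8-O1? How far does that number differ at each of the other levels? What separates the two ends of the path?

Energies are given in electronic energy at B3LYP-D3(BJ)/def2-SVP in the gas phase, unless something else is named, and a barrier is counted from the minimum at the reactant end of the path.

Take the basis set next, with the same functional: going from B3LYP-D3(BJ)/def2-SVP to B3LYP-D3(BJ)/6-31G(d)//B3LYP-D3(BJ)/def2-SVP, in electronic energy in the gas phase, lowers the barrier, counted from the minimum at the reactant end of the path, by 2.0 kcal/mol. Then comes the other functional, with the basis set just introduced: going from B3LYP-D3(BJ)/def2-SVP to M06-2X/6-31G(d)//B3LYP-D3(BJ)/def2-SVP, in electronic energy in the gas phase, moves the barrier, counted from the minimum at the reactant end of the path, by 0.5 kcal/mol, which counts as about the same.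

What are the barriers themselves? Keeping the structures of the saddle point and of the minima on both sides as B3LYP-D3(BJ)/def2-SVP gave them, the barrier in electronic energy above the minimum at the reactant end of the path in the gas phase is 6.6 kcal/mol at B3LYP-D3(BJ)/def2-SVP, 4.6 kcal/mol at B3LYP-D3(BJ)/6-31G(d) and 7.1 kcal/mol at M06-2X/6-31G(d).

One question remains: what lies between the two ends of the path? The calculation assigns the step a -31.4 kcal/mol reaction energy in electronic energy between the minima at the two ends of the path at B3LYP-D3(BJ)/def2-SVP in the gas phase. The single point with the new basis set brings a -34.8 kcal/mol reaction energy in electronic energy between the minima at the two ends of the path at B3LYP-D3(BJ)/6-31G(d)//B3LYP-D3(BJ)/def2-SVP in the gas phase. The single point with the other functional brings a -40.4 kcal/mol reaction energy in electronic energy between the minima at the two ends of the path at M06-2X/6-31G(d)//B3LYP-D3(BJ)/def2-SVP in the gas phase.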